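Question: for the rearrangement `C=[c:4]1o[cH:1][c:6](O)[c:3]1=C>>C=[C:4]1O[CH:1]1[C:6](O)=[C:3]=C`, how high is the barrier, how long are the two changing bonds at the saddle point, and where on the path does the transition state lie?

The forecaster pictured C4 swinging from its ring neighbour C3 over to C1, the other carbon bonded to the ring oxygen. It reasoned that the five-membered ring would collapse into a three-membered ring of C4, the oxygen and C1. The forecaster thought that C3 would leave the ring with its outer methylene group and become the middle carbon of an allene, with the hydroxyl group on C6. The forecaster judged the reactant to be rich in energy already, but it thought the product would be richer still. The hydroxyl group was expected to help the growing allene somewhat, and the methylene group on C4 was expected to ease the motion of that carbon. Even so, the forecaster concluded that the climb would be a high one. It reasoned that a transition state leading to such a costly product should look like that product. The new bond of C4 should then be on its way and the old one should be stretched at the saddle point, and the forecaster guessed a length for each.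

Now the structures as drawn. In the reactant `C=[c:4]1o[cH:1][c:6](O)[c:3]1=C` the atoms C4, C3, C6 and C1 lie in one five-membered ring with the oxygen. In the product `C=[C:4]1O[CH:1]1[C:6](O)=[C:3]=C` C4 and C1 share a three-membered ring with that oxygen. C4-C1 forms and C4-C3 breaks. At the saddle point the reacting atoms C4, C1, C6 and C3 make up a ring of four atoms.

The geometry comes next. The old bond starts from a C4-C3 distance of 1.48 Å at the reactant end of the path. The optimised saddle point has a C4-C1 distance of 1.60 Å at the transition state. On this new bond, the forecast of 1.95 Å for C4-C1 was 0.35 Å too long. The same structure shows a C4-C3 distance of 1.96 Å. The forecast of 2.05 Å for C4-C3 was 0.09 Å too long, which counts as a hit. The structure is a true saddle point with a single imaginary frequency of 676i cm-1.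

The question of height needs a convention: unless something else is named, an energy here is an electronic energy at B3LYP-D3(BJ)/def2-SVP in the gas phase, and a barrier is counted from the minimum at the reactant end of the path. The calculation finds a barrier of 95.4 kcal/mol in electronic energy above the minimum at the reactant end of the path at B3LYP-D3(BJ)/def2-SVP in the gas phase. As to that height, the blind forecast of 48.0 kcal/mol for the barrier in electronic energy above the minimum at the reactant end of the path at B3LYP-D3(BJ)/def2-SVP in the gas phase was 47.4 kcal/mol too low. The other end of the path is fixed by a reaction energy in electronic energy between the minima at the two ends of the path at B3LYP-D3(BJ)/def2-SVP in the gas phase that comes to 53.0 kcal/mol.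

What remains is the place of the saddle point on the path. Here bond orders are Wiberg bond orders in the IAO basis and charges are IAO charges. In these terms C4-C1 stands at 69% of its change in bond order at the transition state, and C4-C3 stands at 56% of its change in bond order. The two bonds that keep their atoms joined appear as C6-C3 with a bond order of 1.44 and C6-C1 with a bond order of 1.17. For the pair that forms and breaks, the two forming and breaking bonds have made 63% of their change in bond order on average. Regarding position, the blind forecast that the transition state would be late holds: the transition state is late.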